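`Brc1ccc([C:3]#[N+:5][CH2-:2])cc1.Fc1cc(F)cc([C:1]#[N:9])c1`

A phenyl ring with bromine at its para position sits on C3, and a phenyl ring with fluorine at both meta positions sits on C1. The reaction as drawn is `Brc1ccc([C:3]#[N+:5][CH2-:2])cc1.Fc1cc(F)cc([C:1]#[N:9])c1>>Fc1cc(F)cc([C:1]2=[N:9][CH2:2][N:5]=[C:3]2c2ccc(Br)cc2)c1`.

As drawn, from left to right, this step is a 1,3-dipolar cycloaddition of a nitrile ylide to a cyano group.

What is each molecule? In the ylide, the brominated ring carries a short chain of three heavy atoms: C3 is joined to N5 by a triple bond, and N5 is joined by a single bond to C2, a methylene end. N5 bears a formal positive charge and C2 a formal negative charge. The other molecule is neutral, and its cyano group consists of C1 and N9, joined by a triple bond. N9 is a terminal nitrogen and carries no further group.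

Which atoms of the two molecules are linked? Two bonds form. C3-C1 joins the two carbons that carry the phenyl rings, and C2-N9 joins the methylene end to the nitrogen of the cyano group.

What is new in the product? It holds a five-membered ring with two nitrogens, and both formal charges are gone. C1-N9 is a double bond there, and C1 now bears C3 as a neighbour. C3 has a double bond to N5, and C2, with its two hydrogens, stands between the two nitrogens.

Both barriers start from the separated molecules; B3LYP-D3(BJ)/def2-SVP is the level of geometries, harmonic frequencies and energies alike; the gases are ideal, 1 atm each, 298.15 K; in this class two molecules meet at the saddle point. From electronic to Gibbs free energy a barrier adds three changes: zero-point energy, thermal enthalpy, and entropy times minus the temperature. This step's barrier goes from 2.8 kcal/mol in electronic energy to 15.8 kcal/mol in free energy: by +13.0 kcal/mol. At the saddle point the two partners travel and tumble as one body; the free motion that is lost shows in the entropy term, +12.2 kcal/mol by itself. Four in five of 34 counted steps of the class show a correction from +12.7 kcal/mol to +14.2 kcal/mol, median +13.3 kcal/mol; this step's correction lies inside that range. Expect a further step's barrier in free energy to be its electronic barrier plus 13.3 kcal/mol, with a margin of 0.9 kcal/mol, as in at least four of five counted steps of the class. The rule's answer for this step is 16.1 kcal/mol, the calculated barrier 15.8 kcal/mol; they part by 0.3 kcal/mol: inside the margin.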